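`COC(=O)C[N+:3](=[CH2:6])[O-:9].c1coc([C:2]#[CH:4])n1`

Take the five atoms that form the ring in which the bonds change: C6, N3 and O9 on one partner, C2 and C4 on the other. Here is the step as drawn: `COC(=O)C[N+:3](=[CH2:6])[O-:9].c1coc([C:2]#[CH:4])n1>>COC(=O)C[N:3]1[CH2:6][C:2](c2ncco2)=[CH:4][O:9]1`.

The left-hand partner, `[CH2:6]=[N+:3]([O-:9])CC(=O)OC`, carries a formal positive charge on N3 and a formal negative charge on O9, and C6 is a methylene end joined to N3 by a double bond. N3 also holds a side chain, a methylene group attached to a methyl ester. The other partner, `[CH:4]#[C:2]c1ncco1`, has a triple bond between C2 and C4. C2 bears the oxazole ring, attached through the ring carbon that lies between its nitrogen and its oxygen, and C4 bears a single hydrogen. The step drawn here, read from left to right, is a 1,3-dipolar cycloaddition of a nitrone to an alkyne.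

The product as drawn, `COC(=O)C[N:3]1[CH2:6][C:2](c2ncco2)=[CH:4][O:9]1`, has a five-membered ring made of one nitrogen, one oxygen and three carbons. Two bonds form, C6-C2 and O9-C4. C6-N3 drops to a single bond. C2-C4, triple on the left, is a double bond on the right, with the oxazole ring still on C2 and the hydrogen still on C4. The formal charges on N3 and O9 are gone on the right-hand side. As a chemist who wants to make this ring, I now turn to the path that the calculation traces between these two drawings.

Energies are given in electronic energy at B3LYP-D3(BJ)/def2-SVP in the gas phase and a barrier is counted from the complex of the two partners, unless something else is named. Bond orders are Wiberg bond orders in the IAO basis. The atoms to watch are C6 with C2 and O9 with C4: the point at 2% of the stretch of the path in which the bonds change has an electronic energy at B3LYP-D3(BJ)/def2-SVP in the gas phase of 5.1 kcal/mol above the complex of the two partners, with 2.74 Å for C6-C2 (bond order 0.05), 2.44 Å for O9-C4 (0.08).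

Do C6-C2 and O9-C4 change together, or one after the other? Along the path C6-C2 and O9-C4 change together. Along the path the bonds change in one stage.

Where on the way does the transition state lie? The transition state is reached at 41% of the stretch of the path in which the bonds change.

How high is the climb to it? The calculation gives a barrier of 11.7 kcal/mol at B3LYP-D3(BJ)/def2-SVP in the gas phase, in electronic energy, above the complex of the two partners. Next to it stands a barrier of 14.3 kcal/mol at ωB97M-V/def2-TZVP//B3LYP-D3(BJ)/def2-SVP in the gas phase, in electronic energy, above the complex of the two partners.

Which of the two new bonds has come further at the transition state? O9-C4 and C6-C2 are about equally far along at the transition state.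

And how much of their change have the two forming bonds made by then? At the transition state the two forming bonds stand, on average, at 29% of their change in bond order; under 40% counts as early and over 60% as late, so it is early; the per cent of the stretch measures something else, the place on the way.

For C6 with C2 and O9 with C4, the point at 41% of the stretch of the path in which the bonds change has an electronic energy at B3LYP-D3(BJ)/def2-SVP in the gas phase of 11.7 kcal/mol above the complex of the two partners, with 2.29 Å for C6-C2 (bond order 0.29), 2.06 Å for O9-C4 (0.34). The path goes on beyond the point at 41% of that stretch: the energy there is still 61.2 kcal/mol above the minimum at the product end of the path. The step has a -49.5 kcal/mol reaction energy at B3LYP-D3(BJ)/def2-SVP in the gas phase, in electronic energy, between the minima at the two ends of the path.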